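`CC(=O)[C:1]#[N+:5][O-:8].OC[C:4]#[CH:2]`

Can you take me through this step, from its two molecules to the one they make, and tell me what its reaction energy comes to?

The ring of atoms in which the bonds change holds five atoms, C1, N5, O8, C2 and C4, and the step as drawn is `CC(=O)[C:1]#[N+:5][O-:8].OC[C:4]#[CH:2]>>CC(=O)[c:1]1[n:5][o:8][cH:2][c:4]1CO`. As drawn, from left to right, this step is a 1,3-dipolar cycloaddition of a nitrile oxide to an alkyne.

Take the left side one molecule at a time. The nitrile oxide `CC(=O)[C:1]#[N+:5][O-:8]` holds C1, N5 and O8 in a row: C1 has a triple bond to N5, N5 has a formal positive charge, and O8 has a formal negative charge. C1 bears an acetyl group. The alkyne `[CH:2]#[C:4]CO` holds the triple bond between C4 and C2. C2 is the terminal carbon and bears a hydrogen, and C4 bears a hydroxymethyl group.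

The right side is one molecule, `CC(=O)[c:1]1[n:5][o:8][cH:2][c:4]1CO`, a five-membered ring in which a nitrogen and an oxygen stand next to each other. Two new bonds form: C1-C4 between the two substituted carbons, and O8-C2 between the oxygen and the terminal carbon. C1-N5 and C4-C2 are triple bonds on the left and ring bonds on the right, and neither pair of atoms is separated. The formal charges on N5 and O8 are gone on the product side.

In this class two molecules become one; everything here is at B3LYP-D3(BJ)/def2-SVP in the gas phase, the geometries and harmonic frequencies too; for both reaction energies the reactant side's energy is taken off the product side's: a difference between the separate, relaxed molecules of the two sides; 298.15 K, every species an ideal gas at 1 atm. A correction of +19.9 kcal/mol leads from this step's reaction energy of -89.3 kcal/mol in electronic energy to -69.4 kcal/mol in free energy. The entropy term alone comes to +16.1 kcal/mol: the product is one molecule where two moved and turned freely, and that motion is now vibration; zero-point energy and thermal enthalpy make up the other +3.8 kcal/mol of the correction. Whatever the class, over 22,021 computed steps in which two molecules become one, the largest with 28 non-hydrogen atoms, the median of the corrections is +18.1 kcal/mol and four in five fall between +16.1 kcal/mol and +19.7 kcal/mol; for a step whose class is not counted, that gives: electronic reaction energy plus 18.1 kcal/mol, margin 2.0 kcal/mol. The margin is too narrow for some kinds of joining, though, whose correction is only about 15 kcal/mol. Narrowed to this class (231 counted steps) the median correction is +18.6 kcal/mol and four in five fall between +17.1 kcal/mol and +20.4 kcal/mol; the step told here stands inside that range. On a further step of the class the estimate of the reaction energy in free energy is its electronic reaction energy plus 18.6 kcal/mol, give or take 1.8 kcal/mol (how far that range reaches from its median); both margins are on the correction between the two kinds of energy, neither on the level's own error. Here the rule by the count of molecules yields -71.2 kcal/mol and the calculation -69.4 kcal/mol: a gap of 1.8 kcal/mol, inside that rule's margin of 2.0 kcal/mol. The class's rule, worked likewise: -89.3 kcal/mol plus 18.6 kcal/mol gives -70.7 kcal/mol, 1.3 kcal/mol from the computed -69.4 kcal/mol, inside the class's margin of 1.8 kcal/mol; on this step the class's rule is the closer of the two.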